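The reactant `C=C(O)C(O)=C(C)C` is an open chain of four reacting carbons, drawn in labelled form as `C[C:2](C)=[C:4](O)[C:9](O)=[CH2:3]`. C2 is one end of that chain and carries two methyl groups. C3 is the other end, an unsubstituted methylene carbon. The inner carbons C4 and C9 each bear a hydroxy group. In the product `C[C:2]1(C)[CH2:3][C:9](O)=[C:4]1O` the same four carbons make up a four-membered ring. C2-C3 forms as the new ring bond. C4-C2 drops to a single bond, and so does C9-C3. C4-C9 rises to a double bond, and both hydroxy groups remain on its carbons.

From the structures one would expect an electrocyclic closure of a diene to a cyclobutene. The forecaster reasoned that trading a conjugated diene for a small ring would cost energy, and it reasoned that the transition state should therefore come late on the path. The forecaster thought that the hydroxy groups would neither help nor hinder the closure. The forecaster argued that the two methyl groups on C2 would add slightly to the cost, so it expected a barrier a little above that of an unsubstituted diene. The forecaster pictured the making of the ring bond and the twisting of the chain ends as one event that should pass through a single transition state.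

Two conventions are needed for following the path from the reactant end: energies are given in electronic energy at B3LYP-D3(BJ)/def2-SVP in the gas phase, unless something else is named, and a barrier is counted from the minimum at the reactant end of the path. In addition, bond orders are Wiberg bond orders in the IAO basis and charges are IAO charges.

The quantity to watch in the molecule is the distance between the two chain ends, and the calculation gives that at 23% of the stretch of the path in which the bonds change the electronic energy at B3LYP-D3(BJ)/def2-SVP in the gas phase is 33.8 kcal/mol above the minimum at the reactant end of the path, with C2-C3 at 2.54 Å (bond order 0.19). What to look for next is the top of the profile and its place on the path. For the closure the calculation gives a barrier of 44.1 kcal/mol in electronic energy above the minimum at the reactant end of the path at B3LYP-D3(BJ)/def2-SVP in the gas phase. On the same geometries the second method gives a barrier of 44.9 kcal/mol in electronic energy above the minimum at the reactant end of the path at ωB97M-V/def2-TZVP//B3LYP-D3(BJ)/def2-SVP in the gas phase. On the height, the blind forecast of 42.0 kcal/mol for the barrier in electronic energy above the minimum at the reactant end of the path at B3LYP-D3(BJ)/def2-SVP in the gas phase came out 2.1 kcal/mol too low. As to where the top lies, the blind forecast that the transition state would be late does not hold: judged by how far the bond changes have come, the transition state is central.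

Beyond the top the same contact between C2 and C3 remains the thing to follow, now toward the product end, where the calculation gives that at 95% of the stretch of the path in which the bonds change the electronic energy at B3LYP-D3(BJ)/def2-SVP in the gas phase is 27.5 kcal/mol above the minimum at the reactant end of the path, with C2-C3 at 1.79 Å (bond order 0.88). On the shape of the path, the blind forecast that the path would run in one stage holds: the path has a single stage.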